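`O=[c:1]1[o:5][c:8](-c2ccc(Cl)cc2)[n:9][s:4]1>>O=[C:1]=[O:5].Clc1ccc([C:8]#[N+:9][S-:4])cc1`

`CC(C)C[c:8]1[n:9][s:4][c:1](=O)[o:5]1>>CC(C)C[C:8]#[N+:9][S-:4].O=[C:1]=[O:5]`

Read from left to right, both reactions drawn here are of one class: each is a loss of carbon dioxide from a 1,3,4-oxathiazol-2-one to a nitrile sulfide.

Both reactions start from the same five-membered ring, made up of one sulfur, one nitrogen, one oxygen and two carbon atoms. In the 4-chlorophenyl member and the isobutyl member alike, C1 is bonded to S4 and O5 and bears a carbonyl oxygen outside the ring, O5 is bonded to C8, C8 to N9, and N9 to S4. Two bonds break, C8-O5 and S4-C1, and no bond forms between atoms that were apart. C1-O5 rises to a double bond. C8-N9 is drawn as a triple bond in the product. The two members differ in one group, the substituent on C8: a 4-chlorophenyl group in the one, an isobutyl group in the other. C8 is an atom of the breaking bond C8-O5, and the changed group stands directly on it, attached through a ring carbon in the 4-chlorophenyl member and through a methylene carbon in the isobutyl member. The products are carbon dioxide, made of C1, O5 and the carbonyl oxygen, and a nitrile sulfide, an open chain of C8, N9 and S4 with a formal positive charge on N9 and a formal negative charge on S4. This chain carries the changed group on C8.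

The geometries come from the gas phase for both media; two barriers that lie 1.0 kcal/mol or less apart count as too close to call; the barriers are told in electronic energy, all of them at B3LYP-D3(BJ)/def2-SVP; both members' barriers are counted from the reactant at its lowest located minimum.

The 4-chlorophenyl member comes to a barrier of 34.2 kcal/mol in the gas phase, the isobutyl member to one of 32.2 kcal/mol; the gap is 2.0 kcal/mol, and the lower barrier is the isobutyl member's.

In a conductor-like polarizable continuum model of acetonitrile one finds a barrier of 33.1 kcal/mol for the 4-chlorophenyl member and of 29.9 kcal/mol for the isobutyl member: the two lie 3.2 kcal/mol apart, and the isobutyl member has the lower barrier.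

Set against the gas phase, the conductor-like model of acetonitrile moves the 4-chlorophenyl member's barrier by -1.1 kcal/mol and the isobutyl member's by -2.3 kcal/mol: the gap (the isobutyl member's barrier less the 4-chlorophenyl member's) goes from -2.0 kcal/mol to -3.2 kcal/mol and so moves by 1.2 kcal/mol.

Across 189 counted pairs of 157 reactions in this class, a single barrier moves by a median of 1.1 kcal/mol, the gap of a pair by a median of 0.5 kcal/mol, signs left aside; eight of ten gaps keep within 1.3 kcal/mol; 73 of the pairs have a gap that is called in the gas phase: in the conductor-like model of acetonitrile the order is kept in 51 of these, turned round in none and too close to call in 22; this pair is among those counted.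

Turning to a further pair of the class, take the gap in the gas phase as the estimate of the gap in the conductor-like model of acetonitrile, usually to within 1.3 kcal/mol; a barrier by itself moves by 1.1 kcal/mol in the median, at least twice as far as a gap (0.5 kcal/mol); how true the continuum model is lies outside these numbers.

The gap of this pair moves by 1.2 kcal/mol, which lies within the 1.3 kcal/mol of eight in ten; the isobutyl member has the lower barrier in the gas phase and in the conductor-like model of acetonitrile alike: the order holds.

How often such an estimate holds was counted on some computed cases of the class; for further cases it may hold less often.

With the geometries unchanged, a better level, ωB97M-V/def2-TZVP, gives gas-phase barriers of 42.0 kcal/mol for the 4-chlorophenyl member and 38.6 kcal/mol for the isobutyl member.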